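The question is what this step does to its atoms and what its reaction energy comes to. As drawn, `COC(=O)C[C:2]#[N+:1][N-:8][CH:4]=[CH2:3]>>COC(=O)C[C:2]1=[N:1][N:8]=[CH:4][CH2:3]1` has on C2 a methylene group that links it to a methyl ester, and C3 is the bare methylene end of a vinyl group whose other carbon, C4, stands on N8. As drawn, from left to right, this step is a 1,5-electrocyclisation of an N-vinyl nitrile imine.

The reactant is an open chain with formal charges on two neighbouring nitrogens: N1 is positive and N8 is negative. C2 is triply bonded to N1, and a double bond joins C4 to C3. The product is a neutral ring of five atoms, three carbons and two adjacent nitrogens. The new bond is C2-C3, a carbon-carbon single bond that closes this ring. No atom leaves, and no link between two atoms is lost outright. C2-N1 drops to a double bond. C4-C3 drops to a single bond. N8-C4 rises to a double bond. Both formal charges are gone on the product side. C3, a doubly bonded terminal carbon in the reactant, is a saturated ring methylene in the product, and C2 is now a ring carbon bearing the side chain with the ester.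

The geometries, the harmonic frequencies and the energies all come from one level, B3LYP-D3(BJ)/def2-SVP in the gas phase; in this class one molecule becomes another; both reaction energies are differences between the reactant and the product, each at its lowest located minimum, product side less reactant side; free energies are for ideal gases at 298.15 K, each species at 1 atm. In electronic energy the reaction energy is -40.1 kcal/mol, in free energy -37.4 kcal/mol: this step's correction comes to +2.7 kcal/mol. Of this correction +0.4 kcal/mol is zero-point energy and thermal enthalpy and +2.3 kcal/mol the entropy term. Over 14,077 computed steps of every class in which one molecule becomes another (up to 26 non-hydrogen atoms), the median of the corrections is 0.0 kcal/mol and four in five fall between -1.7 kcal/mol and +2.8 kcal/mol; where no class is known, nothing is added to the electronic reaction energy; keep a margin of 2.8 kcal/mol. Counting this class alone, 133 steps give a median correction of +3.5 kcal/mol, four in five between +2.4 kcal/mol and +4.0 kcal/mol; the step told here stands inside that range. The finer rule puts the reaction energy in free energy of a further step of the class at its electronic reaction energy plus 3.5 kcal/mol, margin 1.1 kcal/mol, that range's farthest reach from its median; the two margins come from how far the corrections scatter; the error of the level itself is in neither. Worked on this step, the rule by the count of molecules keeps -40.1 kcal/mol; computed: -37.4 kcal/mol; 2.7 kcal/mol apart, inside the count's margin of 2.8 kcal/mol. With the class known, -40.1 kcal/mol plus 3.5 kcal/mol comes to -36.6 kcal/mol, which leaves 0.8 kcal/mol to the computed -37.4 kcal/mol, inside the class's margin of 1.1 kcal/mol; on this step the class's rule is the closer of the two. B3LYP-D3(BJ)/def2-SVP puts this step's electronic reaction energy too high: on the same geometries ωB97M-V/def2-TZVP gives -52.4 kcal/mol.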